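Notes to self on the ring closure of `C=[C:4](/[N:7]=[CH:5]\C)[N:9](C)C` to `[CH2-][C:4]1=[N:7][C@@H:5](C)[N+:9]1(C)C`. Start with what sits where. C4 carries three things: a terminal methylene group, the imine nitrogen N7, and the amine nitrogen N9 with its two methyl groups. N7 is doubly bonded to C5, and C5 bears one hydrogen and one methyl group. In the product N9 is bonded to C5 as well, so C4, N7, C5 and N9 make a ring of four atoms. As drawn, N9 ends up with a formal positive charge, and the methylene carbon ends up with a formal negative charge. N9-C5 forms. The double bond between C5 and N7 drops to a single bond, as does the one between C4 and the methylene carbon, and C4-N7 rises to a double bond. Nothing is cut in the drawing.

What would one say from the drawings alone? The forecaster reasoned that the lone pair on N9 attacks C5 and pushes the imine electrons toward N7 and on to the methylene carbon. It reasoned that closing a ring of four atoms forces a poor line of attack at C5. The forecaster argued that N9 must give up its delocalization with C4 to make the new bond. The forecaster judged C5 a poor electrophile, since it carries only a methyl group. The forecaster thought the separated charges would get no help in the gas phase, so the barrier should be costly. The transition state was expected to look like the closed ring. The forecaster reasoned that only one bond forms and none breaks, so the path should be one continuous climb and a short descent.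

Conventions next: the level is B3LYP-D3(BJ)/def2-SVP in the gas phase and the energies are given in electronic energy, unless something else is named; a barrier is counted from the minimum at the reactant end of the path. Also, the charges are IAO charges and the bond orders are of Wiberg's kind, in the IAO basis.

Now walk the path with an eye on the gap between N9 and C5. Near the reactant end, 22% into the stretch of the path in which the bonds change, the electronic energy at B3LYP-D3(BJ)/def2-SVP in the gas phase stands at 36.5 kcal/mol above the minimum at the reactant end of the path; N9-C5 is 2.24 Å long (bond order 0.14).

Where does the top of the path lie? The calculation says that the transition state comes at 66% of the stretch of the path in which the bonds change. On its position: the blind forecast that the transition state would be late holds: judged by how far the bond changes have come, the transition state is late.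

How high is it? The calculation gives a barrier of 48.4 kcal/mol in electronic energy above the minimum at the reactant end of the path at B3LYP-D3(BJ)/def2-SVP in the gas phase. Single points on the same geometries give a barrier of 46.4 kcal/mol in electronic energy above the minimum at the reactant end of the path at ωB97M-V/def2-TZVP//B3LYP-D3(BJ)/def2-SVP in the gas phase. On the height: the blind forecast of 45.0 kcal/mol for the barrier in electronic energy above the minimum at the reactant end of the path at B3LYP-D3(BJ)/def2-SVP in the gas phase came out 3.4 kcal/mol too low.

Past the top, look again at the new bond in the ring. Close to the product end, 94% into the stretch of the path in which the bonds change, the electronic energy at B3LYP-D3(BJ)/def2-SVP in the gas phase stands at 45.1 kcal/mol above the minimum at the reactant end of the path; N9-C5 is 1.69 Å long (bond order 0.76).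

The remaining question is how the bond changes are spread along the path. On that, the blind forecast that the path would run in one stage holds: along the path the bonds change in one stage.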